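The bonds to make and to break come off the two sides of this drawing: `C/[N:2]=[CH:9]/[CH-:7][N+:3]#[C:8]c1ccccc1>>C[n:2]1[cH:9][cH:7][n:3][c:8]1-c1ccccc1`. The step drawn here, read from left to right, is a ring closure of a C-imidoyl nitrile ylide to an imidazole.

On the left stands one open-chain molecule with two formal charges, a minus on C7 and a plus on N3. Starting from the nitrogen end, N2 is double-bonded to C9, C9 is singly bonded to C7, C7 is singly bonded to N3, and N3 is triple-bonded to C8. On the right stands one neutral molecule, an imidazole, whose five-membered ring holds two nitrogens and three carbons. One ring nitrogen bears a methyl group, and the ring carbon between the two nitrogens bears a phenyl group.

One new bond appears on the product side: C8-N2, which closes the ring. No bond between two atoms is lost outright. The other changes are changes of drawn bond order. C9-N2 drops to a single bond, C7-C9 rises to a double bond, and C8-N3 drops to a double bond. At the reacting atoms, N2 carries the methyl group and C8 the phenyl group, while C7 and C9 carry one hydrogen each. Neither formal charge remains on the product side.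

In this class one molecule becomes another; geometries, harmonic frequencies and energies are all computed at B3LYP-D3(BJ)/def2-SVP in the gas phase; the two reaction energies told here are taken between the reactant and the product, each at its lowest located minimum, as the product side's energy less the reactant side's; free energies are for ideal gases at 298.15 K, each species at 1 atm; the entropy term of a correction is minus that temperature times the change of entropy, so a loss of entropy gives it a plus sign. A correction of +5.1 kcal/mol leads from this step's reaction energy of -58.1 kcal/mol in electronic energy to -53.0 kcal/mol in free energy. Zero-point energy and thermal enthalpy give +2.1 kcal/mol of the correction, the entropy term +3.0 kcal/mol. Leaving the class aside and counting all 17,607 computed steps in which one molecule becomes another, none larger than 26 non-hydrogen atoms, the correction has a median of +0.1 kcal/mol, and four in five lie between -1.6 kcal/mol and +3.1 kcal/mol; for a step whose class is not counted, that gives the rule by the count of molecules: the electronic reaction energy as it stands, margin 3.0 kcal/mol. Among 77 counted steps of this class the median correction is +4.9 kcal/mol; +3.8 kcal/mol to +5.8 kcal/mol holds four in five; this step lies inside that range. Knowing the class sharpens the estimate: add 4.9 kcal/mol to the electronic reaction energy of a further step to reach the one in free energy, margin 1.1 kcal/mol (how far that range reaches from its median: at least four in five of the counted steps stay within that margin); neither margin says how accurate a reaction energy is at this level: each measures the spread of the correction. This step by the count of molecules: -58.1 kcal/mol unchanged, against -53.0 kcal/mol from the calculation, a gap of 5.1 kcal/mol, outside the count's margin of 3.0 kcal/mol. The class's rule yields -58.1 kcal/mol plus 4.9 kcal/mol, that is -53.2 kcal/mol, and leaves 0.2 kcal/mol to the computed -53.0 kcal/mol: inside the class's margin of 1.1 kcal/mol; of the two the class's rule lands nearer. With the geometries unchanged, a better level, ωB97M-V/def2-TZVP, gives this step an electronic reaction energy of -66.0 kcal/mol.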